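The bonds to be made and broken stand in `O=[C:5]=[CH2:1].FC=[C:8]=[O:7]>>O=[C:5]1[CH2:1]/[C:8](=C/F)[O:7]1`: C1-C8 forms, C5-O7 forms, C1-C5 drops to a single bond and C8-O7 drops to a single bond. One partner, `[CH2:1]=[C:5]=O`, is the parent ketene: C5 is its central carbon, double-bonded to an unlabelled oxygen on one side and to the methylene end C1 on the other. The other partner, `[O:7]=[C:8]=CF`, is fluoroketene: C8 is its central carbon, double-bonded to O7 on one side and to a carbon bearing fluorine on the other. Each partner comes with a pair of adjacent double bonds sharing one central carbon, and each gives up one of that pair in this step.

Now trace the atoms. C1 stays bonded to C5 and takes on C8 as a new neighbour, so the methylene carbon ends up between two ring carbons. O7 stays bonded to C8 and takes on C5, so the oxygen of fluoroketene becomes a ring oxygen with a carbon on each side. C5 holds on to its unlabelled oxygen as a carbonyl group. C8 holds on to its double bond to the fluorine-bearing carbon, which stands outside the ring in the product.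

The product, `O=[C:5]1[CH2:1]/[C:8](=C/F)[O:7]1`, holds a four-membered ring. Its ring atoms run C5, C1, C8, O7 and back to C5. Every atom of both partners ends up in this product, no hydrogen changes place, and all three structures as drawn are neutral, with no formal charge on any atom. What remains for anyone planning this coupling is the price of getting from the pair of partners to the saddle point between them.

Each number in a solvent rests on single points at the gas-phase geometries, in electronic energy at B3LYP-D3(BJ)/def2-SVP, and is set against the gas phase; the barrier is counted from the complex of the two partners; up to 0.5 kcal/mol counts as about the same. The calculation arrives at a barrier of 13.8 kcal/mol in the gas phase. The conductor-like model lowers the barrier by 9.3 kcal/mol in acetonitrile and lowers it by 4.8 kcal/mol in toluene. SMD lowers the barrier by 9.8 kcal/mol in acetonitrile and lowers it by 4.6 kcal/mol in toluene. For each solvent the two continuum models, the conductor-like one and SMD, give barriers within 0.5 kcal/mol of each other. Charges are IAO charges. The labelled atoms are the methylene carbon C1 and the central carbon C5 of the parent ketene and the central carbon C8 and the oxygen O7 of fluoroketene, and at them C1-C8 and C5-O7 form, and C1-C5 and C8-O7 drop to single bonds. Signs aside, the labelled atoms bear about as much charge at the transition state as at the reactant end of the path. In every 100 steps computed alike whose labelled atoms bear about as much charge, signs aside, at the transition state, acetonitrile in the conductor-like model lowers the barrier in 48, raises it in 17 and leaves it about the same in 35: this step belongs to the 48 with the lower barrier; in SMD acetonitrile lowers this step's barrier.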